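How high is the barrier of this step, and how far does that number differ from one level of theory to another?

Let us begin with the drawing, and take it slowly: `C[C:9](C)(/[CH:5]=[CH:8]/C#N)[O:1][C:4]#[N:2]>>C[C:9](C)=[CH:5][C@H:8](C#N)[N:2]=[C:4]=[O:1]`. On the left, C9 bears two methyl groups, O1 and C5. O1 links C9 to C4, and C4 is joined to N2 by a triple bond. C5 is doubly bonded to C8, and C8 bears a hydrogen and a cyano group.

Now compare the right-hand side. N2 sits on C8, O1 is attached to C4 alone, and C9 is doubly bonded to C5. Reading the two sides against each other, N2-C8 forms and O1-C9 breaks. C4-O1 rises to a double bond, C9-C5 rises to a double bond, C4-N2 drops to a double bond, and C5-C8 drops to a single bond.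

The step drawn here, read from left to right, is a [3,3]-sigmatropic rearrangement of an allylic cyanate or thiocyanate to an isocyanate or isothiocyanate.

At the saddle point, the reacting atoms O1, C4, N2, C8, C5 and C9 form a ring of six atoms. The calculation located that saddle point and the minima on both sides at B3LYP-D3(BJ)/def2-SVP in the gas phase. Every other level below is a single point on those geometries. Two questions are open. How high is the barrier at each level? And what is the shift at each level against the level of the geometry?

Energies are given in electronic energy at B3LYP-D3(BJ)/def2-SVP in the gas phase and a barrier is counted from the reactant at its lowest located minimum, unless something else is named. For the step drawn above, the calculation starts from a barrier of 14.0 kcal/mol in electronic energy above the reactant at its lowest located minimum at B3LYP-D3(BJ)/def2-SVP in the gas phase.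

Now the single points. The first one yields a barrier of 25.2 kcal/mol in electronic energy above the reactant at its lowest located minimum at M06-2X/6-31G(d)//B3LYP-D3(BJ)/def2-SVP in the gas phase. The same functional with another basis set brings a barrier of 23.5 kcal/mol in electronic energy above the reactant at its lowest located minimum at M06-2X/6-311+G(d,p)//B3LYP-D3(BJ)/def2-SVP in the gas phase. The next functional has a barrier of 16.1 kcal/mol in electronic energy above the reactant at its lowest located minimum at PBE0-D3(BJ)/def2-TZVP//B3LYP-D3(BJ)/def2-SVP in the gas phase. Then comes a barrier of 21.9 kcal/mol in electronic energy above the reactant at its lowest located minimum at ωB97X-D/def2-SVP//B3LYP-D3(BJ)/def2-SVP in the gas phase. The final single point has a barrier of 20.8 kcal/mol in electronic energy above the reactant at its lowest located minimum at ωB97M-V/def2-TZVP//B3LYP-D3(BJ)/def2-SVP in the gas phase.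

What about the whole step, from the left side of the drawing to the right? The calculation starts here from a reaction energy of -21.5 kcal/mol in electronic energy between the reactant and the product, each at its lowest located minimum at B3LYP-D3(BJ)/def2-SVP in the gas phase. The first single point yields a reaction energy of -14.6 kcal/mol in electronic energy between the reactant and the product, each at its lowest located minimum at M06-2X/6-31G(d)//B3LYP-D3(BJ)/def2-SVP in the gas phase. Its partner with the other basis set has a reaction energy of -15.5 kcal/mol in electronic energy between the reactant and the product, each at its lowest located minimum at M06-2X/6-311+G(d,p)//B3LYP-D3(BJ)/def2-SVP in the gas phase. The next functional brings a reaction energy of -22.0 kcal/mol in electronic energy between the reactant and the product, each at its lowest located minimum at PBE0-D3(BJ)/def2-TZVP//B3LYP-D3(BJ)/def2-SVP in the gas phase. Then comes a reaction energy of -22.6 kcal/mol in electronic energy between the reactant and the product, each at its lowest located minimum at ωB97X-D/def2-SVP//B3LYP-D3(BJ)/def2-SVP in the gas phase. The final entry is a reaction energy of -17.8 kcal/mol in electronic energy between the reactant and the product, each at its lowest located minimum at ωB97M-V/def2-TZVP//B3LYP-D3(BJ)/def2-SVP in the gas phase.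

That leaves the second question, and we take the levels in the same order. For the first single point, in electronic energy in the gas phase, the change from B3LYP-D3(BJ)/def2-SVP to M06-2X/6-31G(d)//B3LYP-D3(BJ)/def2-SVP raises the barrier, counted from the reactant at its lowest located minimum, by 11.2 kcal/mol. For the second, in electronic energy in the gas phase, the change from B3LYP-D3(BJ)/def2-SVP to M06-2X/6-311+G(d,p)//B3LYP-D3(BJ)/def2-SVP raises the barrier, counted from the reactant at its lowest located minimum, by 9.5 kcal/mol. For the third, in electronic energy in the gas phase, the change from B3LYP-D3(BJ)/def2-SVP to PBE0-D3(BJ)/def2-TZVP//B3LYP-D3(BJ)/def2-SVP raises the barrier, counted from the reactant at its lowest located minimum, by 2.1 kcal/mol. For the fourth, in electronic energy in the gas phase, the change from B3LYP-D3(BJ)/def2-SVP to ωB97X-D/def2-SVP//B3LYP-D3(BJ)/def2-SVP raises the barrier, counted from the reactant at its lowest located minimum, by 7.9 kcal/mol. For the fifth, in electronic energy in the gas phase, the change from B3LYP-D3(BJ)/def2-SVP to ωB97M-V/def2-TZVP//B3LYP-D3(BJ)/def2-SVP raises the barrier, counted from the reactant at its lowest located minimum, by 6.8 kcal/mol.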